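Read from the drawing, `C=C/[CH:1]=[N+:2](/C)[O-:4].C/[CH:7]=[N:6]/C>>C=C[C@H:1]1[N:2](C)[O:4][N:6](C)[C@H:7]1C` places a vinyl group and a hydrogen on C1 and a methyl group on N2, with no further group on O4; a methyl group and a hydrogen sit on C7, and a methyl group sits on N6. The step drawn here, read from left to right, is a 1,3-dipolar cycloaddition of a nitrone to an imine. This way round is one of two ways in which these two partners could add; calculation alone does not settle which way such partners take in an experiment. The nitrone has a double bond between C1 and N2 and a single bond between N2 and O4, with a formal positive charge on N2 and a formal negative charge on O4. The imine has a double bond between C7 and N6 and carries no formal charge. The product on the right is one molecule with a five-membered ring, running C1, N2, O4, N6, C7 and back to C1. Two bonds form: C1-C7, between the carbon of the nitrone and the carbon of the imine, and O4-N6, between the oxygen of the nitrone and the nitrogen of the imine. C1-N2 drops to a single bond, and C7-N6 drops to a single bond; no atom departs in the step. The formal charges on N2 and O4 are absent from the product. C1 and C7 are stereocentres there, each drawn with a defined configuration. A reaction energy is the difference between the separate, relaxed molecules of the two sides; both levels are run on one set of geometries, from B3LYP-D3(BJ)/def2-SVP; electronic energies in the gas phase are used throughout. For this step the calculation gives a reaction energy of 20.7 kcal/mol at B3LYP/def2-SVP and of 12.4 kcal/mol at B3LYP-D3(BJ)/def2-SVP, a shift of -8.3 kcal/mol. Within the class, over 73 counted steps, the shift has its median at -7.5 kcal/mol; -8.5 kcal/mol to -6.2 kcal/mol holds eight of ten; this step is not among those counted; it lies inside that span. On a further step of the class, take 7.5 kcal/mol off its reaction energy at B3LYP/def2-SVP to estimate the one at B3LYP-D3(BJ)/def2-SVP; the margin is 1.3 kcal/mol, that span's farthest reach from its median; that margin is on the change of level alone. Applied to this step, the rule turns 20.7 kcal/mol into 13.2 kcal/mol (less 7.5 kcal/mol), where B3LYP-D3(BJ)/def2-SVP gives 12.4 kcal/mol; the difference, 0.8 kcal/mol, is inside the margin.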